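I start with what is drawn. The reactant is `C=C[C:8]1([O:3]O)[O:9][C:7]1(C)O`. A three-membered ring holds C8, O9 and C7. C8 carries a vinyl group and the hydroperoxy group, attached through O3. C7 carries a methyl group and a hydroxyl group. The product is `C=C[C:8](=[O:9])[C:7](C)(O)[O:3]O`. There the ring is gone, O9 is a carbonyl oxygen on C8, and the hydroperoxy group sits on C7.

I list the changes. C7-O9 breaks. C8-O3 breaks. C7-O3 forms. C8-O9 rises to a double bond. The reacting atoms C7, O9, C8 and O3 make a ring of four atoms at the transition state.

What would one expect from the structures alone? The forecaster reasoned that the hydroxyl group on C7 would support positive character there, so the ring bond at C7 should loosen at the start. The forecaster pictured O3 then bridging toward C7 while still attached to C8. It reasoned that C8-O3 would give way only once this bridging had developed, so C7-O3 should change before C8-O3. The forecaster concluded that ring opening and migration would make two stages through one transition state. It expected that transition state to be central. The forecaster thought that opening the ring heterolytically in an uncharged molecule with no catalyst would cost real energy, and it guessed the barrier from that.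

Now I walk the path. Two conventions before any number. On energies: unless something else is named, an energy here is an electronic energy at B3LYP-D3(BJ)/def2-SVP in the gas phase, and a barrier is counted from the minimum at the reactant end of the path. On bonds: the bond orders are of Wiberg's kind, in the IAO basis.

I stop at a point near the start of the stretch and look at the ring bond at C7 beside the two bonds of O3. The calculation gives that at 24% of the stretch of the path in which the bonds change the electronic energy at B3LYP-D3(BJ)/def2-SVP in the gas phase is 25.0 kcal/mol above the minimum at the reactant end of the path, with C7-O3 at 2.39 Å (bond order 0.04), C7-O9 at 2.03 Å (0.45), C8-O3 at 1.46 Å (0.82).

Which bond of the ring system goes first? The calculation says that along the path C7-O9 changes before C8-O3, and along the path C7-O9 changes before C7-O3.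

Next question: the two bonds of the migrating oxygen. On the sequence: the blind forecast that C7-O3 would change before C8-O3 along the path does not hold: along the path C7-O3 lags behind C8-O3.

Do the changes fall into separate parts? On the shape of the path: the forecast that the path would run in two stages does not hold: along the path the bonds change in one stage.

Where is the top? The calculation finds that the transition state lies at 45% of the stretch of the path in which the bonds change. On its position: the blind forecast that the transition state would be central holds: judged by how far the bond changes have come, the transition state is central.

How high is it? The calculation gives a 32.3 kcal/mol barrier in electronic energy above the minimum at the reactant end of the path at B3LYP-D3(BJ)/def2-SVP in the gas phase. On the same geometries it gives a 35.7 kcal/mol barrier in electronic energy above the minimum at the reactant end of the path at ωB97M-V/def2-TZVP//B3LYP-D3(BJ)/def2-SVP in the gas phase. On the height: the blind forecast of 30.0 kcal/mol for the barrier in electronic energy above the minimum at the reactant end of the path at B3LYP-D3(BJ)/def2-SVP in the gas phase came out 2.3 kcal/mol too low.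

I go on to the product end. There I look at O3 on its new carbon, at the distance between C7 and O9, and at the energy. The calculation gives that at 100% of the stretch of the path in which the bonds change the electronic energy at B3LYP-D3(BJ)/def2-SVP in the gas phase is -15.8 kcal/mol above the minimum at the reactant end of the path, with C7-O3 at 1.49 Å (bond order 0.84), C7-O9 at 2.39 Å (0.06), C8-O3 at 2.28 Å (0.05).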